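The bonds that have to be made and broken run between labelled atoms in the reaction as drawn: `N#Cc1ccc([C:9]2=[CH:7][C@H:1]3O[C@@H:4]2[CH:8]=[CH:2]3)cc1>>N#Cc1ccc(-[c:9]2[cH:7][cH:1]o[cH:4]2)cc1.[CH:2]#[CH:8]`. As drawn, from left to right, this step is a retro-Diels-Alder loss of an alkyne from a 7-oxanorbornadiene to a furan. Two bonds break, C1-C2 and C4-C8, and no bond forms between atoms that are unbonded in the reactant. The reactant, `N#Cc1ccc([C:9]2=[CH:7][C@@H:1]3[CH:2]=[CH:8][C@H:4]2O3)cc1`, has two bridgehead carbons, C1 and C4, each bearing one hydrogen and each bonded to the same ring oxygen. Two further paths link these bridgeheads: one runs from C1 through C7 and C9 to C4, the other from C1 through C2 and C8 to C4. C7-C9 and C8-C2 are the two double bonds of the reactant. The oxygen closes two five-membered rings, each holding C1, the oxygen and C4, and the carbon paths close a six-membered ring of C1, C7, C9, C4, C8 and C2. C2, C7 and C8 each bear one hydrogen. C9 bears no hydrogen; it carries a benzene ring with a cyano group para to C9, and none of that ring's atoms is labelled. With C1-C2 and C4-C8 broken, C2 and C8 leave as a unit, each keeping its hydrogen, and C8-C2 becomes the triple bond of ethyne, `C#C`. In the five-membered ring that remains, C1-C7 rises to a double bond, C9-C4 rises to a double bond, and C7-C9 drops to a single bond. That ring is the furan of `N#Cc1ccc(-[c:9]2[cH:7][cH:1]o[cH:4]2)cc1`, with its oxygen between C1 and C4 and the cyanophenyl group on C9. Barriers from the reactant at its lowest located minimum, in electronic energy, in the gas phase, on geometries optimised at B3LYP-D3(BJ)/def2-SVP. -0.3 kcal/mol: by so much this step's barrier moves from B3LYP/def2-SVP, 37.1 kcal/mol, to B3LYP-D3(BJ)/def2-SVP, 36.8 kcal/mol. The 153 steps of its class computed alike show -0.1 kcal/mol in the median for that change, eight of ten between -0.5 kcal/mol and +0.7 kcal/mol: this step lies inside that span. A small median move, -0.1 kcal/mol: on a next step of this class computed alike allow for 0.8 kcal/mol around the barrier at B3LYP/def2-SVP with the median added: so near the sum came to the barrier at B3LYP-D3(BJ)/def2-SVP in eight of ten or more of these steps. This step's own sum, 37.0 kcal/mol, misses its barrier at B3LYP-D3(BJ)/def2-SVP by 0.2 kcal/mol: within the allowance.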